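`CC(=O)[C:2]#[N+:1][O-:4].COC[C:6]#[N:3]`

Which bonds have to be made, and which have to change, between C2, N1 and O4 on one side and N3 and C6 on the other in `CC(=O)[C:2]#[N+:1][O-:4].COC[C:6]#[N:3]>>COC[c:6]1[o:4][n:1][c:2](C(C)=O)[n:3]1`? Two bonds have to be made, C2-N3 and O4-C6: you find neither on the left of the arrow and both on the right. The two molecules on the left are the nitrile oxide `CC(=O)C#[N+][O-]` and the nitrile `COCC#N`, and the one on the right is `COCc1nc(C(C)=O)no1`. The step drawn here, read from left to right, is a 1,3-dipolar cycloaddition of a nitrile oxide to a nitrile.

What happens to the bonds already in place? Take C2-N1 to begin with. It is drawn triple in the nitrile oxide, and it drops to a double bond once you draw the product's ring with alternating bonds. N3-C6 is drawn triple in the nitrile, and in that same drawing it drops to a double bond. And N1-O4? It is drawn as a single bond on both sides of the arrow. The formal charges go as well: the nitrile oxide is drawn with a plus on N1 and a minus on O4, and the product is drawn with no charge anywhere.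

Now count the atoms that take part. The nitrile oxide brings three of them, C2, N1 and O4, and the nitrile brings two, N3 and C6. At the saddle point the reacting atoms form a ring of five atoms.

What do these atoms carry? None of them has a hydrogen on it. C2 bears an acetyl group, whose carbonyl carbon is bonded directly to C2. N1 has only C2 and O4 as neighbours, and O4 has only N1. On the nitrile, N3 is the bare end, bonded to C6 alone. C6 bears a methoxymethyl group: a methylene carbon joins C6 to the ether oxygen, and that oxygen carries a methyl group.

Where does all this end up? Walk round the product's ring and you meet O4, N1, C2, N3 and C6, then O4 again. The acetyl group stays on C2, between N1 and N3. The methoxymethyl group stays on C6, between N3 and O4.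

Energies are electronic, at B3LYP-D3(BJ)/def2-SVP in the gas phase, counted from the complex of the two partners; how far a bond has come means the share made of its change in Wiberg bond order between the path's two ends. 15.7 kcal/mol up to the saddle point, -44.3 kcal/mol from end to end of the path. The saddle point has C2-N3 at 2.00 Å (bond order 0.34) and O4-C6 at 2.27 Å (bond order 0.20). On the mean the two forming bonds have come 22% of their way at the saddle point; the 59 steps of its class computed alike show a median of 21%, eight of ten between 19% and 23%: this step lies at the upper edge of that span, within a point of its end. Cut in two at their median reaction energy, -52.5 kcal/mol, these steps part so: the more downhill half has its saddle points at a median of 20%, the other half at 22%: in this class the bonds have come less far at the saddle points of the more downhill steps; this step is of the less downhill half. Its class beside two others computed alike, in the order of their median reaction energies; each gives that median and the median of how far the bonds have come at the saddle points: this step's class, 59 steps: -52.5 kcal/mol, 21%; a 1,3-dipolar cycloaddition of a nitrile sulfide to an alkene, 701 steps: -34.9 kcal/mol, 27%; a 1,3-silyl shift of an allylsilane, 146 steps: +4.1 kcal/mol, 51%. On a next step of this step's class allow for 2 points to either side of the class's median: eight of ten or more of its steps lie within that; less far the more downhill that next step is. At the more reliable ωB97M-V/def2-TZVP the median reaction energy for the 1,3-dipolar cycloaddition of a nitrile sulfide to an alkene would be about -45 kcal/mol in place of -34.9 kcal/mol.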